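Two bonds have to change in `C[CH2:6][C:4]Cl>>C/[CH:6]=[CH:4]\Cl`: H6-C6 breaks and H6-C4 forms. As drawn, from left to right, this step is a 1,2-shift of hydrogen in a singlet carbene. C4 carries the chlorine and is bonded to C6 as drawn. C6 carries the methyl group, H6 and one further hydrogen. C6-C4 rises to a double bond in the same step. The connections of the chlorine and the methyl group stay as they are.

What has to be known, then? Where does H6 stand at the saddle point? How much of each bond remains there? What happens to the charge on the two carbons? How high is the climb, and where does the step end?

Start with the geometry. The optimised structure at the start of the path has H6-C6 measuring 1.11 Å at the reactant end of the path. Does H6 stand nearer to C6 or to C4 at the saddle point? H6-C6 at the transition state, 1.29 Å, is shorter than H6-C4, 1.35 Å. The structure at that point has a single imaginary frequency of 1075i cm-1. At the far end of the path comes H6-C4 measuring 1.09 Å at the product end of the path.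

Lengths alone leave the amount of bonding open, and a second measure is needed. Charges are IAO charges and bond orders are Wiberg bond orders in the IAO basis, at B3LYP-D3(BJ)/def2-SVP. The transition state carries a bond order of 0.49 for H6-C6 at the transition state, a bond order of 0.42 for H6-C4 and a bond order of 1.45 for C6-C4. How far has the shift come overall? The two forming and breaking bonds have made 44% of their change in bond order on average, with a synchronicity of 0.97 at the transition state. The saddle point is central, and along the path the bonds change in one stage.

Now the two carbons. The calculation starts from C6 with a charge of -0.26 e at the reactant end of the path and C4 with a charge of -0.16 e. Across the hydrogen's passage, the transition state has C6 with a charge of -0.13 e at the transition state and C4 with a charge of -0.27 e.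

Only now can the height be asked for. Energies are given in electronic energy at ωB97X-D/def2-TZVP//B3LYP-D3(BJ)/def2-SVP in the gas phase, unless something else is named, and a barrier is counted from the minimum at the reactant end of the path. The climb comes out as a barrier in electronic energy above the minimum at the reactant end of the path at ωB97X-D/def2-TZVP//B3LYP-D3(BJ)/def2-SVP in the gas phase that comes to 8.2 kcal/mol. Does a polar continuum change that height? Going from the gas phase to the SMD (solvation model based on density) continuum model of acetonitrile at B3LYP-D3(BJ)/def2-SVP, in electronic energy, lowers the barrier, counted from the reactant at its lowest located minimum, by 2.8 kcal/mol.

And where does the step end? The path finishes with a reaction energy in electronic energy between the minima at the two ends of the path at ωB97X-D/def2-TZVP//B3LYP-D3(BJ)/def2-SVP in the gas phase that comes to -60.4 kcal/mol.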